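Here is the drawing the forecaster saw: `FC(F)(CO[C@]([C@]1(C[C@H]1[C@@H](C(O)=O)N)C)([O-:5])[NH2+:4]CCC)F.c1c[c:1]([nH:2]cc1)=[O:9]>>N[C@H](C(O)=O)[C@H]1[C@@]([C@](OCC(F)(F)F)([NH:4]CCC)[OH:5])(C1)C.[OH:9][c:1]1[n:2]cccc1`. What was its first thought? The forecaster pictured the pyridone as a two-handed carrier, with both protons moving in one cyclic array. What happens here is a proton relay via 2-pyridone that turns a zwitterionic tetrahedral adduct into the neutral one.

Read the drawing with me. In the substrate, N4 carries a positive charge and O5 a negative charge, and both are bonded to the same carbon. That carbon also bears a trifluoroethoxy group and a three-membered ring. H4 is bonded to N4. In the pyridone, H2 is bonded to N2, and O9 is double-bonded to C1. You have four bonds to watch: O5-H2 and H4-O9 form, while N4-H4 and N2-H2 break.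

What did the charges suggest to the forecaster? The forecaster reasoned that charges this close would be poorly stabilised, and that neutralising them should release a great deal of energy. The forecaster assumed that O5 would be a strong base and that N4 would be a good proton donor. It expected short contacts in the reactants, so the heavy atoms should need little reorganisation. The forecaster concluded that the barrier should be very low, just the cost of slightly compressing the ring and moving the light atoms.

And the look of the transition state? The forecaster judged O5 the most basic site, so O5 should pull H2 first. It expected H2 to be largely delivered, with O5-H2 only slightly stretched. It reasoned that O9 should then draw H4 from N4. It expected that second proton to hang back, with H4 closer to N4 and O9 at a strong contact distance.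

Now, what does the calculation say? The scale is gas-phase electronic energy, from the reactant-side minimum, unless noted; in that minimum the molecules form a single complex. Structures and energies are those of OrbMol v2, which is a neural network potential.

What is the barrier? The computation finds a 4.6 kcal/mol barrier. The blind forecast of 3.0 kcal/mol for the barrier was 1.6 kcal/mol too low. The barrier comes from a single starting conformer.

Take the two bonds that break. You begin with N4-H4 at 1.04 Å at the start of the path and an N2-H2 distance of 1.05 Å in the path's first minimum. Next to those stand an N4-H4 distance of 1.09 Å at the transition state and an N2-H2 distance of 1.38 Å at the transition state. GFN2-xTB supplied the bond orders, of Wiberg's kind. Those two bonds carry a bond order of 0.71 for N4-H4 in the transition state and a bond order of 0.33 for N2-H2. On the pyridone side you have a bond order of 1.39 for O9-C1.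

Now the bonds that form. One of them carries a bond order of 0.53 for O5-H2. As a yardstick, take an O5-H2 distance of 0.99 Å at the product end of the path. The computed saddle point has O5-H2 measuring 1.13 Å in the transition state. The guess of 1.10 Å for O5-H2 ended up 0.03 Å too short.

What about the other one? It carries a bond order of 0.18 for H4-O9. Its yardstick is an H4-O9 distance of 1.01 Å at the path's end. The same saddle point has an H4-O9 distance of 1.52 Å at the transition state. The guess of 1.40 Å for H4-O9 ended up 0.12 Å too short. The potential was built to copy ωB97M-V with def2-TZVPD. A correction fitted to DFT on related steps lowered the energy of the saddle point by three tenths of a kcal/mol.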